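Student: What has to happen in `[CH:7]#[N+:1][O-:3].O=[N+]([O-])/[CH:4]=[CH:9]/C1CC1>>O=[N+]([O-])[C@H:4]1[O:3][N:1]=[CH:7][C@@H:9]1C1CC1`, and how high is the barrier?

Tutor: Two bonds have to be made, C7-C9 and O3-C4, and no bond breaks outright. C7-N1 drops to a double bond and C9-C4 drops to a single bond. N1-O3 is drawn as a single bond on both sides of the arrow.

Let us read the partners one at a time. The partner `[CH:7]#[N+:1][O-:3]` is a chain of three atoms: C7 carries one hydrogen and is triply bonded to N1, and N1 is singly bonded to O3. N1 bears a positive formal charge and O3 a negative one. The two ends of this chain, C7 and O3, are the atoms that take on new neighbours.

The other partner, `O=[N+]([O-])/[CH:4]=[CH:9]/C1CC1`, has a double bond between C4 and C9, drawn trans. C4 carries a nitro group and one hydrogen, and C9 carries a cyclopropyl ring and one hydrogen.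

Now bring the two together. The carbon end of the chain, C7, joins C9, the atom with the cyclopropyl ring. The oxygen end, O3, joins C4, the atom with the nitro group. At the saddle point the reacting atoms C7, N1, O3, C4 and C9 form a ring of five atoms. Both new bonds belong to the same step.

The product is `O=[N+]([O-])[C@H:4]1[O:3][N:1]=[CH:7][C@@H:9]1C1CC1`. Read round its ring: O3 is bonded to N1 and C4, N1 is doubly bonded to C7, C7 is bonded to C9, and C9 closes back to C4. N1 and O3 bear no formal charge in it, and C4 and C9 are drawn as stereocentres.

That leaves the height of the barrier.

No structure was relaxed in a solvent: each number there rests on single points at the gas-phase geometries and is set against the gas phase; energies are electronic, at B3LYP-D3(BJ)/def2-SVP, the barrier counted from the complex of the two partners; 0.5 kcal/mol or less counts as about the same.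

For this saddle point the calculation finds a barrier of 15.8 kcal/mol in the gas phase.

The nitro group stays on C4 and the cyclopropyl ring stays on C9 throughout the step.

In the conductor-like model acetonitrile raises the barrier by 0.3 kcal/mol and toluene raises it by 0.1 kcal/mol: both count as about the same as in the gas phase.

In SMD acetonitrile raises the barrier by 0.2 kcal/mol and toluene raises it by 0.5 kcal/mol: both count as about the same as in the gas phase.

For each solvent the two continuum models, the conductor-like one and SMD, give barriers within 0.5 kcal/mol of each other.

The charges are IAO charges.

The labelled atoms are C7, N1 and O3 of the three-atom chain and C4 and C9 of the other partner; at them C7-C9 and O3-C4 form, C7-N1 drops to a double bond and C9-C4 drops to a single bond.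

At the transition state the labelled atoms bear 0.25 e less charge, signs aside, than at the reactant end of the path.

In every 100 steps computed alike whose labelled atoms bear over 0.10 e less charge, signs aside, at the transition state, acetonitrile in the conductor-like model lowers the barrier in 31, raises it in 33 and leaves it about the same in 36: this step belongs to the 36 with about the same barrier; in SMD acetonitrile leaves this step's barrier about the same.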